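`O=[N+]([O-])c1ccc[c:1]([C:5](=[O:3])[N-:2][Cl:9])c1`

Start with what sits around the nitrogen. N2 carries the negative charge and a chlorine, Cl9, and it is joined to the carbonyl carbon C5, which holds the oxygen O3. On the other side, C5 is bonded to C1 of a benzene ring. That ring has one further substituent, a nitro group, placed meta to C1. Nothing else on the ring is changed in the drawing, so the chemistry is confined to this short chain of atoms and its ring carbon.

The step as drawn is `O=[N+]([O-])c1ccc[c:1]([C:5](=[O:3])[N-:2][Cl:9])c1>>O=[N+]([O-])c1ccc[c:1]([N:2]=[C:5]=[O:3])c1.[Cl-:9]`.

The step drawn here, read from left to right, is a Hofmann rearrangement of an N-haloamide anion to an isocyanate and a halide ion.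

Reading the two sides, C1-N2 forms, while C1-C5 and N2-Cl9 break, and C5-N2 rises to a double bond.

From the structures one would expect the ring to move from C5 to N2 as chloride departs in the same motion. The forecaster reasoned that an aryl group should shift readily to an electron-deficient nitrogen. It expected the nitro group to slow the shift by reducing the electron density the ring could donate. The forecaster argued that a meta nitro group would act mainly through induction, and it judged that the penalty would be moderate. The anionic nitrogen should make the shift easier. The surroundings should stabilise the departing chloride as well.

For the energy of the whole step, the forecaster pictured a neutral isocyanate gaining a strong carbon-nitrogen double bond and conjugation with the ring. It thought the weak nitrogen-chlorine bond would cost little energy to break. Chloride would also be very well stabilised by its surroundings. The step was therefore expected to release energy.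

So how high is the climb? Before any figure, the ground rules: energies are given in electronic energy at ωB97M-V/def2-TZVP//B3LYP-D3(BJ)/ma-def2-SVP (with p functions on hydrogen) in a conductor-like polarizable continuum model of water, unless something else is named, and a barrier is counted from the reactant at its lowest located minimum; the geometries were optimised in that medium too. The calculation arrives at a barrier in electronic energy above the reactant at its lowest located minimum at ωB97M-V/def2-TZVP//B3LYP-D3(BJ)/ma-def2-SVP (with p functions on hydrogen) in a conductor-like polarizable continuum model of water that comes to 24.6 kcal/mol.

The blind forecast of 24.0 kcal/mol for the barrier in electronic energy above the reactant at its lowest located minimum at ωB97M-V/def2-TZVP//B3LYP-D3(BJ)/ma-def2-SVP (with p functions on hydrogen) in a conductor-like polarizable continuum model of water came out 0.6 kcal/mol too low, which counts as a hit.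

A chemist planning a reaction rarely stops at a bare electronic number, so the same saddle point deserves a look in the other kinds of energy. Next comes a barrier in electronic energy with zero-point energy above the reactant at its lowest located minimum at ωB97M-V/def2-TZVP//B3LYP-D3(BJ)/ma-def2-SVP (with p functions on hydrogen) in a conductor-like polarizable continuum model of water that comes to 22.6 kcal/mol.

The enthalpy of activation is the heat taken up at constant pressure in going from the reactant to the saddle point. For this step the calculation reports a barrier in enthalpy above the reactant at its lowest located minimum at ωB97M-V/def2-TZVP//B3LYP-D3(BJ)/ma-def2-SVP (with p functions on hydrogen) in a conductor-like polarizable continuum model of water that comes to 23.0 kcal/mol.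

Moving on to free energy, we have a barrier in free energy (harmonic, 1 atm) above the reactant at its lowest located minimum at ωB97M-V/def2-TZVP//B3LYP-D3(BJ)/ma-def2-SVP (with p functions on hydrogen) in a conductor-like polarizable continuum model of water that comes to 22.0 kcal/mol. The other standard state gives a barrier in free energy (harmonic, 1 M) above the reactant at its lowest located minimum at ωB97M-V/def2-TZVP//B3LYP-D3(BJ)/ma-def2-SVP (with p functions on hydrogen) in a conductor-like polarizable continuum model of water that comes to 22.0 kcal/mol. With the low modes treated separately, the figure is a barrier in free energy (low modes after Grimme, 1 atm) above the reactant at its lowest located minimum at ωB97M-V/def2-TZVP//B3LYP-D3(BJ)/ma-def2-SVP (with p functions on hydrogen) in a conductor-like polarizable continuum model of water that comes to 22.2 kcal/mol. The last variant of this kind is a barrier in free energy (low modes after Grimme, 1 M) above the reactant at its lowest located minimum at ωB97M-V/def2-TZVP//B3LYP-D3(BJ)/ma-def2-SVP (with p functions on hydrogen) in a conductor-like polarizable continuum model of water that comes to 22.2 kcal/mol.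

The structures can also stay put while the method changes. On the geometries optimised at B3LYP-D3(BJ)/ma-def2-SVP (with p functions on hydrogen), the saddle point's and those of the minima on both sides, the barrier in electronic energy above the reactant at its lowest located minimum in a conductor-like polarizable continuum model of water comes to 17.4 kcal/mol at B3LYP-D3(BJ)/ma-def2-SVP (with p functions on hydrogen), 19.3 kcal/mol at B3LYP-D3(BJ)/def2-TZVP, 25.3 kcal/mol at M06-2X/def2-TZVP, 22.5 kcal/mol at PBE0-D3(BJ)/def2-TZVP and 24.6 kcal/mol at ωB97M-V/def2-TZVP.

That leaves where the step leads. The path ends at a reaction energy in electronic energy between the minima at the two ends of the path at ωB97M-V/def2-TZVP//B3LYP-D3(BJ)/ma-def2-SVP (with p functions on hydrogen) in a conductor-like polarizable continuum model of water that comes to -36.6 kcal/mol. The geometry work itself has a reaction energy in electronic energy between the minima at the two ends of the path at B3LYP-D3(BJ)/ma-def2-SVP (with p functions on hydrogen) in a conductor-like polarizable continuum model of water that comes to -44.5 kcal/mol. The two sides also show a reaction energy in electronic energy between the separate, relaxed molecules of the two sides at ωB97M-V/def2-TZVP//B3LYP-D3(BJ)/ma-def2-SVP (with p functions on hydrogen) in a conductor-like polarizable continuum model of water that comes to -33.1 kcal/mol.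

The blind forecast of -36.0 kcal/mol for the reaction energy in electronic energy between the separate, relaxed molecules of the two sides at ωB97M-V/def2-TZVP//B3LYP-D3(BJ)/ma-def2-SVP (with p functions on hydrogen) in a conductor-like polarizable continuum model of water came out 2.9 kcal/mol too low.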